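`C1CC1C[C:6]1(CC2CC2)[N:9]=[N:4][CH2:5][S:3]1`

Two cyclopropylmethyl groups sit on C6, a ring carbon with no hydrogen, and the other reacting carbon, C5, is a plain methylene. The step as drawn is `C1CC1C[C:6]1(CC2CC2)[N:9]=[N:4][CH2:5][S:3]1>>C1CC1C[C-:6](CC1CC1)[S+:3]=[CH2:5].[N:4]#[N:9]`. As drawn, from left to right, this step is a loss of dinitrogen from a 2,5-dihydro-1,3,4-thiadiazole to a reactive thiocarbonyl ylide, which goes on to a thiirane in the Barton-Kellogg olefination. The reactant is a five-membered ring of C6, N9, N4, C5 and S3, with no formal charge on any atom. C6 stands between S3 and N9. N9 and N4 share a double bond, and C5 links N4 to S3, which places the sulfur between the two carbons. Two ring bonds break: C5-N4 on one side of the nitrogen pair and N9-C6 on the other. The ring opens at both of these places and the pair of nitrogens leaves as a separate molecule, `[N:4]#[N:9]`. N4-N9 rises to a triple bond. The other product is the open chain of C5, S3 and C6, `[CH2:5]=[S+:3][C-:6](CC1CC1)CC1CC1`. C5-S3 rises to a double bond, and S3 now bears a formal positive charge. C6 keeps its two cyclopropylmethyl groups, has three bonds, and bears a formal negative charge. In this class one molecule passes through the saddle point; its barriers here are measured from the reactant at its lowest located minimum, at B3LYP-D3(BJ)/def2-SVP, on that level's own geometries and harmonic frequencies, the gas ideal at 1 atm, 298.15 K. Three terms lead from the electronic barrier to the free energy of activation: zero-point energy, thermal enthalpy, and minus the temperature times the entropy, each as a change. This step's barrier is 30.1 kcal/mol in electronic energy and 27.1 kcal/mol in free energy: a correction of -3.0 kcal/mol. The entropy term alone comes to -0.6 kcal/mol: a single molecule keeps its translation and nearly all its rotation on the way to the saddle point. Over 36 counted steps of the class: a median correction of -2.4 kcal/mol, -3.5 kcal/mol to -1.8 kcal/mol for four in five; this step's correction lies inside that range. For a further step of the class: its electronic barrier less 2.4 kcal/mol, margin 1.1 kcal/mol: enough in at least four of five counted steps. On this step the rule predicts 27.7 kcal/mol, the calculation finds 27.1 kcal/mol, 0.6 kcal/mol away, inside the margin.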